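What sits at the reacting atoms? The left side is `COC/[CH:9]=[CH:2]\[CH2:5][N:7]=[N+:8]=[N-:3]`: an azide group on the methylene carbon C5, with C5 bonded to C2 of the double bond C2-C9, and a methoxymethyl group and one hydrogen on C9. The right side is `COC[C@H:9]([CH:2]=[CH2:5])[N:3]=[N+:8]=[N-:7]`.

As drawn, from left to right, this step is a [3,3]-sigmatropic shift of an allylic azide (Winstein rearrangement).

What is each molecule? The reactant is an allylic azide with its double bond drawn cis, N7 bonded to C5 and N3 as the terminal nitrogen. The product is an allylic azide with N3 bonded to C9 and N7 as the terminal nitrogen.

Which bonds change? N3-C9 is the new bond, and N7-C5 is lost. C2-C9 drops to a single bond, and C5-C2 rises to a double bond.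

What does C9 carry on the product side? It bears four different groups: hydrogen, methoxymethyl, azide and a vinyl group that ends in C5. The drawing gives C9 as a stereocentre of one configuration.

Both levels are run on one set of geometries, from B3LYP-D3(BJ)/def2-SVP; reaction energies are differences between the reactant and the product, each at its lowest located minimum; the comparison is of electronic energies in the gas phase.

For this step the calculation gives a reaction energy of 0.2 kcal/mol at B3LYP-D3(BJ)/def2-SVP and of -1.3 kcal/mol at ωB97M-V/def2-TZVP: a shift of -1.5 kcal/mol; the two levels give the reaction energy opposite signs.

Within the class, over 108 counted steps, the shift has its median at -1.6 kcal/mol; -2.5 kcal/mol to -0.5 kcal/mol holds eight of ten; among those counted, this step lies inside that span.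

With a further step of this class in hand, its reaction energy at B3LYP-D3(BJ)/def2-SVP less 1.6 kcal/mol stands for the one at ωB97M-V/def2-TZVP, usually to within 1.1 kcal/mol (how far the span above reaches from its median); what the margin covers is the shift's spread among the counted steps, not the error of either level.

For this step the rule yields 0.2 kcal/mol less 1.6 kcal/mol, that is -1.4 kcal/mol, where ωB97M-V/def2-TZVP gives -1.3 kcal/mol; 0.1 kcal/mol apart, inside the margin.

How often such an estimate holds was counted on some computed cases of the class; for further cases it may hold less often.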